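Chlorine atoms, fluorine atoms and fused rings sit beside the bonds that turn in the structures taken up here. Each path starts and ends at a drawing of one connectivity, with every bond kept. Each shows a rotation about the bond linking two aromatic rings, through the flat form. The first structure, `[cH:2]1c(sc2nc(N)[n:1][c:5](-[c:3]3[c:4](cc(c[cH:8]3)Cl)Cl)[c:6]21)C(NCC)=O` (molecule A), links a benzene ring carrying chlorine atoms to a pyrimidine ring through C5-C3; the pyrimidine also holds an amino group and shares an edge with a thiophene ring, which carries an ethyl amide. The coordinates and energies rest on a neural network potential named OrbMol v2. Of the four atoms beside the axis of molecule A, C4 bears a chlorine, C8 bears a hydrogen, C6 belongs to a fused ring and N1 is bare. At the top C6 of molecule A faces C8 and N1 faces C4. The angle between the two ring planes of molecule A goes from about 60° at the outset to 0° at the top and to about 60° at the finish. Where C6 of molecule A passes C8, H2···H8 closes to 1.71 Å at the top. The potential imitates ωB97M-V/def2-TZVPD. The second structure, `c1c[c:14]([c:10](-[c:15]2[n:11]3N[C@@H](c4ccco4)Sc3n[n:13]2)[cH:9]c1OC)[Cl:12]` (molecule B), links a benzene ring holding a methoxy group to a triazole ring through C10-C15; the triazole shares an edge with a sulfur-containing ring, and a furan ring hangs from the carbon next to that sulfur. Next to the axis of molecule B, C9 bears a hydrogen, C14 bears a chlorine, N13 is bare and N11 belongs to a fused ring. Going through the plane brings C14 of molecule B past N13 and C9 past N11. The angle between the two ring planes of molecule B moves from about 55° through 8° at the top to about 45°. On the edge where C14 of molecule B faces N13, the closest contact at the top is Cl12···N13 at 2.94 Å. The third structure, `c1nn(cc1)-c1n[c:16](Cl)[c:24]([n:19](c1=O)[CH2:17]CCC)-[c:22]1[c:21](cc(c[c:18]1[F:23])F)F` (molecule C), links a benzene ring carrying fluorine atoms to a pyrazinone ring through C24-C22; the pyrazinone also holds a carbonyl group, a pyrazole ring attached through nitrogen, and a butyl chain. Next to the axis of molecule C, C16 bears a chlorine, N19 bears a methylene carbon, C18 bears a fluorine and C21 bears a fluorine. Going through the plane brings N19 of molecule C past C18 and C16 past C21. The twist of one ring against the other of molecule C is about 75° at the outset, 5° at the top and about 75° at the finish. At the top, where N19 of molecule C meets C18, H17···F23 is down to 2.09 Å. A turn about C17-N19 of molecule C comes with the motion. A single way over the top was found in each molecule, and others may exist. How do the barriers of these structures rank? The scale is gas-phase electronic energy, from the starting minimum. The calculated path gives a barrier of 9.9 kcal/mol for molecule A. Each barrier comes from one starting conformer only. The remaining profiles contain a climb of 4.7 kcal/mol to the saddle point for molecule B and a saddle point 36.3 kcal/mol above the start for molecule C. From the lowest barrier to the highest the order is molecule B, molecule A, molecule C. End minus start of molecule A is 0.1 kcal/mol, too little to call one the lower. Counted from the start, the final form of molecule B is 2.2 kcal/mol higher. End minus start of molecule C comes to 0.0 kcal/mol, and the two count as level. These are different molecules, so a gap in barrier need not come from the axis alone.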